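Bonds to make and break in `O=[S@@:8](C1CCC1)[O:3][CH2:1][C:7]#[CH:6]>>O=[S@:8](C1CCC1)([CH:6]=[C:7]=[CH2:1])=[O:3]`: C6-S8 forms and C1-O3 breaks. The step drawn here, read from left to right, is a [2,3] rearrangement of a propargyl sulfinate to an allenyl sulfone. Reading the drawing: S8 carries the four-membered carbon ring, a doubly bonded oxygen and O3. O3 links S8 to the methylene carbon C1, C1 sits on the alkyne carbon C7, and C6 is the terminal alkyne carbon. In the product C7-C1 rises to a double bond, O3-S8 gains double-bond character, and C6-C7 drops from triple to double. So the new carbon-sulfur bond has to reach the far end of the alkyne while the carbon-oxygen bond lets go.

Open questions: what do the two bonds look like at the saddle point, which has come further, and how high is the climb? The ends of the path have a C1-O3 distance of 1.43 Å at the reactant end of the path and a C6-S8 distance of 1.81 Å at the product end of the path. The reacting atoms S8, O3, C1, C7 and C6 form a ring of five atoms at the transition state. The optimised saddle point has lengths of 1.98 Å for C6-S8 and 1.55 Å for C1-O3 at the transition state.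

Now progress. The charges are IAO charges and the bond orders are of Wiberg's kind, in the IAO basis, at B3LYP-D3(BJ)/def2-SVP. Which of the two bonds has come further? At the transition state, C6-S8 is further along than C1-O3. In numbers, C6-S8 has made 79% of its change in bond order at the transition state, and C1-O3 has made 19% of its change in bond order. What motion carries the reaction over the saddle point? It has a single imaginary frequency of 218i cm-1, and C6-S8 makes up 94% of the stretching of the two forming and breaking bonds in the imaginary mode. Where on the path does it lie? This is a central transition state, with a synchronicity of 0.38 at the transition state.

Which way does charge move? S8 carries 1.21 e on S8 at the reactant end of the path and 1.60 e on S8 at the transition state. C6 has -0.21 e on C6 at the reactant end of the path and -0.36 e on C6 at the transition state.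

Now the energy. Energies are given in electronic energy at ωB97M-V/def2-TZVP//B3LYP-D3(BJ)/def2-SVP in the gas phase, unless something else is named, and a barrier is counted from the reactant at its lowest located minimum. How high is the climb? The calculation finds a 28.9 kcal/mol barrier in electronic energy above the reactant at its lowest located minimum at ωB97M-V/def2-TZVP//B3LYP-D3(BJ)/def2-SVP in the gas phase. And where does the step end? The path closes with a -13.4 kcal/mol reaction energy in electronic energy between the reactant and the product, each at its lowest located minimum at ωB97M-V/def2-TZVP//B3LYP-D3(BJ)/def2-SVP in the gas phase.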